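`CCC[C@H:3]1[CH2:1][C@H:4]2[CH:11]=[CH:2][C@@H:5]1[CH:8]=[CH:10]2`

Reading the reactant: a propyl group sits on C3, and it is the only substituent on the whole skeleton. C3 also carries one hydrogen, its neighbour C1 is a plain methylene, and C4 and C5, the carbons next to them, carry one hydrogen each. The step as drawn: `CCC[C@H:3]1[CH2:1][C@H:4]2[CH:11]=[CH:2][C@@H:5]1[CH:8]=[CH:10]2>>CCC[CH:3]=[CH2:1].[cH:4]1[cH:11][cH:2][cH:5][cH:8][cH:10]1`.

As drawn, from left to right, this step is a retro-Diels-Alder loss of an alkene from a bicyclooctadiene to an arene.

Now the skeleton of `CCC[C@H:3]1[CH2:1][C@H:4]2[CH:11]=[CH:2][C@@H:5]1[CH:8]=[CH:10]2`. C4 and C5 are the two bridgeheads, and three bridges join them. One bridge runs through C11 and C2, with C11-C2 a double bond. A second runs through C10 and C8, with C8-C10 a double bond. The third runs through C1 and C3 and is saturated: C1 is bonded to C4, C3 is bonded to C5, and C3-C1 is a single bond. Any two of the bridges make a ring of six atoms. The propyl-bearing carbon therefore stands on C5, and the methylene stands on C4.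

Two bonds break: C4-C1 and C5-C3. These are the links of the saturated bridge to the bridgeheads. C3-C1 rises to a double bond. C4-C11, C4-C10, C2-C5 and C5-C8 gain double-bond character, while C11-C2 and C8-C10 give up double-bond character.

The products are `[CH2:1]=[CH:3]CCC` and `[cH:4]1[cH:11][cH:2][cH:5][cH:8][cH:10]1`. New in the second is the benzene ring of C4, C11, C2, C5, C8 and C10, with one hydrogen on each carbon and no substituent. New in the first is the double bond between C3 and C1, with C1 a methylene end and C3 holding one hydrogen and the propyl group.

B3LYP-D3(BJ)/def2-SVP, gas phase, for energies, geometries and harmonic frequencies alike; in this class one molecule passes through the saddle point, and both barriers count from the reactant at its lowest located minimum.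

Vibrations keep half a quantum each even at absolute zero: the zero-point energy; its change on the way to the saddle point goes into the barrier.

This reaction's barrier: 28.2 kcal/mol in electronic energy, 25.6 kcal/mol with zero-point energy; the correction is -2.6 kcal/mol.

113 reactions counted for the class: a median correction of -2.7 kcal/mol, four in five between -3.0 kcal/mol and -2.5 kcal/mol.

A margin of 0.3 kcal/mol around the electronic barrier less 2.7 kcal/mol took in at least four in five of these reactions: keep it for a further reaction.

What the median correction gives here, 25.5 kcal/mol, misses the computed 25.6 kcal/mol by 0.1 kcal/mol: inside the margin.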